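How high is the barrier when an indole swings past a thiophene? We start at the whiteboard with the drawing.

`[c:8]1([c:4]([s:9]c([c:1]1[C:2]#N)Nc1ccccc1)[C:12]([CH2:13]C)=[O:11])-[c:3]1[cH:7][nH]c2ccc[cH:5][c:6]21`

Here a thiophene carries a propanoyl group at C4, a cyano group at C1 and an anilino group on the ring carbon between C1 and S9, and the pyrrole ring of an indole hangs from C8 through its carbon C3. The moving part is the bond C8-C3. What happens here is a rotation around the bond that joins two aromatic rings, through the flat form. Of the four atoms beside the axis, C1 bears a cyano group, C4 bears an acyl carbon, C7 bears a hydrogen and C6 belongs to a fused ring. The energies and coordinates were produced by OrbMol v2, which is a neural network potential. We mark the path at the outset, the top and the finish. At the top C4 faces C7 and C1 faces C6. A second flat form, C4 beside C6, was left out.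

A forecaster looked at the same drawing and reasoned from it alone. The forecaster saw substituted carbons on either side of C8, and on the indole side a small H7 on C7 set against the ring-fusion carbon C6, which pushed H5 toward the thiophene substituents. Crowding on both sides, the forecaster judged, would beat the flattening pull of conjugation between the rings, giving a strongly twisted start with the carbonyl roughly in the thiophene plane and O11 perhaps near H7. In the flat form the slim cyano carbon C2 was driven against H5, though the linear group could bend away, while the bulkier acyl carbon C12 met only H7. The acyl group could also rotate out of the thiophene plane, relieving the contact at the price of its push-pull conjugation with the anilino-bearing ring. The forecaster summed both contacts, the lost acyl conjugation and the lost relaxation of the twisted minimum, offset them partly by regained conjugation between the rings, and settled on a moderate barrier.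

Values are gas-phase electronic energy, measured from the starting form. The calculation returns a barrier of 11.6 kcal/mol. The path started from one starting conformer. The end lies at 0.2 kcal/mol against the start, which counts as level. On the barrier the forecaster offered 11.0 kcal/mol, which is 0.6 kcal/mol too low. The potential was fitted to ωB97M-V with def2-TZVPD.

Next comes the geometry, and we begin with the angle between the ring planes. The twist of one ring against the other reads 3° at the top, against about 45° at the outset and about 50° at the finish. On the twist at the start the forecaster offered 55°, which is about 10° too wide. The dihedral angle C4-C8-C3-C6 measures 174° at the top. Turning to the contacts, we look at the carbonyl oxygen and then at the cyano carbon. At the top, where C4 meets C7, O11···H7 is down to 1.88 Å. Where C1 passes C6, the nearest approach is C2···H5 at 2.20 Å. At the axis itself, we read the bond and the angle beside it. C8-C3 reads 1.47 Å at the top, against 1.46 Å at the outset and 1.46 Å at the finish. At the top the angle C8-C3-C7 comes to 122°; it is 127° at the outset and 127° at the finish. We finish with the propanoyl group on the whiteboard, where C12 carries O11 and joins the thiophene. A turn about C12-C4 comes with the motion.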